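Presented with `C/[C:6](C[NH:3][C:1]#N)=[N:2]\N>>C[C:6]1([N:2](N)[C:1]#N)C[NH:3]1`, the forecaster pictured one concerted rearrangement in which the cyano group walks from N3 to N2. The drawing itself shows what has to change. In the reactant C1 hangs on N3, which is joined through a methylene carbon to C6. C6 also carries a methyl group and a double bond to N2, and the other neighbour of N2 is an amino group. In the product C1 sits on N2, and C6, the methylene carbon and N3 make up a three-membered ring. N3-C1 breaks, N2-C1 forms and N3-C6 forms, while C6-N2 drops to a single bond. The cyano triple bond is drawn the same on both sides.

The forecaster reasoned that N2 would have to bend out of its plane to reach C1. It judged the cyano carbon to be a poor electrophile. It argued that N3-C1 would have to stretch substantially before N2 could take over, and that such a transfer should cost energy. A further cost was expected at C6, where N3 would have to arrive from the backside of a ring still in formation. The forecaster inferred that these costs would all go into the barrier. It concluded that the transition state would be late, with N3-C1 already stretched and N3-C6 already well formed.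

The calculation can now be set beside these expectations, beginning with the energy. What follows is electronic energy at ωB97M-V/def2-TZVP on geometries from B3LYP-D3(BJ)/def2-SVP in the gas phase wherever nothing else is named, with each barrier counted from the minimum at the reactant end of the path. The calculation gives a barrier of 82.2 kcal/mol in electronic energy above the minimum at the reactant end of the path at ωB97M-V/def2-TZVP//B3LYP-D3(BJ)/def2-SVP in the gas phase. The blind forecast of 48.0 kcal/mol for the barrier in electronic energy above the minimum at the reactant end of the path at ωB97M-V/def2-TZVP//B3LYP-D3(BJ)/def2-SVP in the gas phase lies 34.2 kcal/mol under the calculated value. Across the step stands a reaction energy in electronic energy between the minima at the two ends of the path at ωB97M-V/def2-TZVP//B3LYP-D3(BJ)/def2-SVP in the gas phase that comes to 24.1 kcal/mol.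

Geometry is the next question, beginning with the bond that closes the ring. The optimised structure has N3-C6 at 2.14 Å at the transition state. The forecast of 2.00 Å for N3-C6 is 0.14 Å shorter than the calculated value and counts as a hit. The path ends with N3-C6 at 1.44 Å at the product end of the path. The bond that leaves C1 appears as N3-C1 at 1.33 Å at the reactant end of the path and then as N3-C1 at 2.15 Å at the transition state. The forecast of 1.95 Å for N3-C1 is 0.20 Å shorter than the calculated value. Its counterpart at C1 shows N2-C1 at 1.39 Å and then N2-C1 at 1.34 Å at the product end of the path.

Lengths alone leave open how the electrons are shared out, and for that the discussion turns to charges and bond orders. Charges are IAO charges and bond orders are Wiberg bond orders in the IAO basis, at B3LYP-D3(BJ)/def2-SVP. The nitrogen that releases the cyano group has -0.34 e on N3 at the reactant end of the path and -0.54 e on N3 at the transition state. The nitrogen that takes it up has -0.19 e on N2 at the reactant end of the path and -0.01 e on N2 at the transition state. The saddle point carries an N3-C6 bond order of 0.39, an N2-C1 bond order of 1.03 and an N3-C1 bond order of 0.26. Beside these stands a C6-N2 bond order of 1.28.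

Progress along each bond can be stated directly: N3-C6 has made 39% of its change in bond order, N2-C1 has made 88% of its change in bond order, and N3-C1 has made 80% of its change in bond order. The three forming and breaking bonds have made 69% of their change in bond order on average. The calculation assigns a synchronicity of 0.79 at the transition state. The path runs in one stage. Along the path N2-C1 changes before N3-C6, and along the path N3-C1 changes before N3-C6. As for the position of the saddle point on the path, the blind forecast that the transition state would be late holds: this is a late transition state.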